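Which bonds have to be made and broken in `O=[C:6]1[C@H:11]2[CH:10]=[C:7](c3ccccc3)[C@@H:2]([O:4]1)[CH:8]=[C:5]2CO>>O=[C:6]=[O:4].OC[c:5]1[cH:11][cH:10][c:7](-c2ccccc2)[cH:2][cH:8]1`? Two bonds break, C11-C6 and C2-O4, and no new bond forms between atoms that start apart. As drawn, from left to right, this step is a retro-Diels-Alder loss of carbon dioxide from the bicyclic adduct of a 2-pyrone and an alkyne.

What does the reactant look like? `O=[C:6]1[O:4][C@H:2]2[CH:8]=[C:5](CO)[C@@H:11]1[CH:10]=[C:7]2c1ccccc1` is a bicyclic lactone with two bridgehead carbons, C11 and C2, each carrying one hydrogen. Three bridges join these bridgeheads. The lactone bridge holds C6, which bears the carbonyl oxygen, and the ring oxygen O4; C6 is bonded to C11, and O4 is bonded to C2. Another bridge runs from C11 through C10 and C7 to C2, with a double bond between C10 and C7. The remaining bridge runs from C11 through C5 and C8 to C2, with a double bond between C5 and C8.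

What sits on or next to the atoms of the breaking bonds? The phenyl group stands on C7, which is bonded to the bridgehead C2, the carbon that holds O4. The hydroxymethyl group stands on C5, which is bonded to the bridgehead C11, the carbon that holds C6. C10 and C8 each carry one hydrogen. Both substituents therefore stand on alkene carbons, one bond away from a bridgehead.

What leaves? C6 and O4 depart as `O=[C:6]=[O:4]`. O4-C6 rises to a double bond, and C6 ends up with two double bonds to oxygen.

What stays behind? The six carbons C2, C8, C5, C11, C10 and C7 remain joined in a six-membered ring, and in `OC[c:5]1[cH:11][cH:10][c:7](-c2ccccc2)[cH:2][cH:8]1` that ring is a benzene ring. The former bridgeheads keep their hydrogens: C11 lies between C10 and C5, and C2 lies between C7 and C8. C7 and C5 stand para to each other, so the product is a biphenyl with the hydroxymethyl group para to the phenyl group. In this ring, C11-C10, C11-C5, C7-C2 and C2-C8 gain double-bond character. C10-C7 and C5-C8, drawn double in the reactant, end up as bonds of the benzene ring.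

How far a bond has come means the share that it has made of its change in Wiberg bond order between the path's two ends; energies are electronic, at B3LYP-D3(BJ)/def2-SVP, in the gas phase, counted from the minimum at the reactant end of the path. This step's barrier is 13.6 kcal/mol and its reaction energy -52.9 kcal/mol. At the saddle point C11-C6 measures 1.70 Å (bond order 0.70) and C2-O4 measures 1.92 Å (bond order 0.46).

36%: so far, on the mean, the two breaking bonds have come at the saddle point; over 372 steps of the class, computed alike, the median is 39%, and the middle eight tenths run from 36% to 41%: this step lies at the lower edge of that span, within a point of its end. These steps split at their median reaction energy, -53.4 kcal/mol: the more downhill half has its saddle points at a median of 39%, the other half at 39%: within a point of each other: in this class the two halves do not part; this step is of the less downhill half. The 167 classes computed alike, cut in three by their median reaction energies: in the most downhill third (-107.9 kcal/mol to -35.0 kcal/mol) the classes' saddle points lie at a median of 26%, in the middle third at 39%, in the third at the uphill end (-7.8 kcal/mol to +38.4 kcal/mol) at 51%; this step's class, at -53.4 kcal/mol, is of the first third; for related steps textbooks know this direction, the more downhill the earlier the saddle point, as the Hammond postulate. Over the steps of this step's class the bond in C11-C6's place is the further along at the saddle point in 0 of every 100, the one in C2-O4's place in 83; in 17 the two are level or no call can be made; in this step C2-O4 is the further along. Within 3 points of the median of this step's class: there lie eight of ten or more of its steps, and so much a next step of the class has to allow for.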